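In `C=C[C:2]#[N+:4][O-:5]` the carbon C2 bears a vinyl group and is drawn with a triple bond to N4, which carries a formal positive charge; O5, the terminal oxygen on N4, carries the formal negative charge. In `CC(=O)O[CH:3]=[C:7](C)C` the alkene carbon C3 holds one hydrogen and the oxygen of the acetoxy group, while its neighbour C7 holds two methyl groups. The product `C=C[C:2]1=[N:4][O:5][C@@H:3](OC(C)=O)[C:7]1(C)C` shows what has to happen. C2-C7 forms and O5-C3 forms, so a ring of five atoms is drawn in the product, with the acetoxy group on the carbon next to the ring oxygen and the two methyl groups on the carbon next to C2. As drawn, C2-N4 drops to a double bond. The alkene bond C7-C3 drops to a single bond. At the saddle point the reacting atoms C2, N4, O5, C3 and C7 form a ring of five atoms.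

The saddle point and the minima on both sides were optimised once, and every other level enters as a single point on those geometries. How high is the barrier at the level of the geometries? What does each of the other levels give for it, and what for the reaction energy? By how much does each one differ from the starting value? For the convention of what comes next, the level is B3LYP-D3(BJ)/def2-SVP in the gas phase and the energies are given in electronic energy, unless something else is named; a barrier is counted from the separated molecules.

With the vinyl, acetoxy and methyl groups in place as described, the barrier in electronic energy above the separated molecules in the gas phase, always with the saddle point and the minima on both sides as optimised at B3LYP-D3(BJ)/def2-SVP, comes to 12.5 kcal/mol at B3LYP-D3(BJ)/def2-SVP, 11.4 kcal/mol at B3LYP-D3(BJ)/6-31G(d), 20.9 kcal/mol at M06-2X/def2-TZVP, 16.1 kcal/mol at PBE0-D3(BJ)/def2-TZVP and 17.8 kcal/mol at ωB97X-D/6-311+G(d,p).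

The reaction energy is the next quantity. For the closure of the two new bonds, the geometry's own level yields a -43.8 kcal/mol reaction energy in electronic energy between the separate, relaxed molecules of the two sides at B3LYP-D3(BJ)/def2-SVP in the gas phase. The other basis set with the same functional leads to a -47.5 kcal/mol reaction energy in electronic energy between the separate, relaxed molecules of the two sides at B3LYP-D3(BJ)/6-31G(d)//B3LYP-D3(BJ)/def2-SVP in the gas phase. Next stands a -47.7 kcal/mol reaction energy in electronic energy between the separate, relaxed molecules of the two sides at M06-2X/def2-TZVP//B3LYP-D3(BJ)/def2-SVP in the gas phase. The fourth entry is a -47.3 kcal/mol reaction energy in electronic energy between the separate, relaxed molecules of the two sides at PBE0-D3(BJ)/def2-TZVP//B3LYP-D3(BJ)/def2-SVP in the gas phase. The series closes with a -49.1 kcal/mol reaction energy in electronic energy between the separate, relaxed molecules of the two sides at ωB97X-D/6-311+G(d,p)//B3LYP-D3(BJ)/def2-SVP in the gas phase.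

The shifts of the barrier come in the same order of levels. Set against B3LYP-D3(BJ)/def2-SVP, B3LYP-D3(BJ)/6-31G(d)//B3LYP-D3(BJ)/def2-SVP lowers the barrier, counted from the separated molecules, by 1.1 kcal/mol, both in electronic energy in the gas phase. Set against B3LYP-D3(BJ)/def2-SVP, M06-2X/def2-TZVP//B3LYP-D3(BJ)/def2-SVP raises the barrier, counted from the separated molecules, by 8.4 kcal/mol, both in electronic energy in the gas phase. Set against B3LYP-D3(BJ)/def2-SVP, PBE0-D3(BJ)/def2-TZVP//B3LYP-D3(BJ)/def2-SVP raises the barrier, counted from the separated molecules, by 3.5 kcal/mol, both in electronic energy in the gas phase. Set against B3LYP-D3(BJ)/def2-SVP, ωB97X-D/6-311+G(d,p)//B3LYP-D3(BJ)/def2-SVP raises the barrier, counted from the separated molecules, by 5.3 kcal/mol, both in electronic energy in the gas phase.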